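Look at the two reactions as drawn before you think about any energy. In the hydroxy member, `[NH:8]=[CH2:7].O=[C:4](O)[OH:5]>>O=[C:4](O)[NH:8][CH2:7][OH:5]`, the imine `C=N` meets `O=C(O)O`; in the methyl member, `[NH:8]=[CH2:7].C[C:4](=O)[OH:5]>>C[C:4](=O)[NH:8][CH2:7][OH:5]`, the same imine meets `C[C:4](=O)[OH:5]`. What happens to the bonds? N8-C4 forms, C7-O5 forms, C4-O5 breaks, and the reacting atoms make a ring of four atoms at the transition state. Where does the varied group sit? Directly on C4, the atom that takes on nitrogen and gives up oxygen. Nothing else is changed.

What would you guess from the structures alone? The forecaster reasoned that C4 would become short of electrons as its bond to O5 stretches. It reasoned that a lone pair of the hydroxy group could feed into that carbon, and that a methyl group could offer only weak help. The forecaster thought that the pull of the hydroxy group through the single bond should also make C4 a better target for nitrogen. It expected the hydroxy member to have the lower barrier, by a clear margin.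

A word on conventions: what follows is electronic energy at ωB97M-V/def2-TZVP on geometries from B3LYP-D3(BJ)/def2-SVP in the gas phase wherever nothing else is named, with each barrier counted from the complex of the two partners. On the question of which member, the blind forecast that the hydroxy member would have the lower barrier does not hold: the barrier in electronic energy above the complex of the two partners at ωB97M-V/def2-TZVP//B3LYP-D3(BJ)/def2-SVP in the gas phase for the hydroxy member, 61.8 kcal/mol, is higher than that for the methyl member, 53.2 kcal/mol. As for the size of the margin, the blind forecast of 3.0 kcal/mol for the gap by which the hydroxy member would lie below the other, both barriers taken in electronic energy above the complex of the two partners at ωB97M-V/def2-TZVP//B3LYP-D3(BJ)/def2-SVP in the gas phase, came out 11.6 kcal/mol too large. Going from one member to the other, the barrier in electronic energy above the complex of the two partners at ωB97M-V/def2-TZVP//B3LYP-D3(BJ)/def2-SVP in the gas phase of the hydroxy member lies 8.6 kcal/mol above that of the methyl member.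

Now look at the two transition states. For the quantities you are about to meet, bond orders are Wiberg bond orders in the IAO basis and charges are IAO charges, at B3LYP-D3(BJ)/def2-SVP. In the calculation, the transition state is central in both members, and the two members are about the same in the mean share of their change in bond order that the three forming and breaking bonds have made, the charge on C7 and the synchronicity, all at the transition state. How do the bonds stand in each member? For the one, at the transition state of the hydroxy member, N8-C4 is further along than C7-O5; for the other, at the transition state of the methyl member, C7-O5 is less advanced than C4-O5.

The group stands on C4. Begin with that atom's charge: the charge on C4 at the transition state of the hydroxy member, 0.63 e, is more positive than that at the transition state of the methyl member, 0.50 e. For the departing oxygen, the computed values say that the charge on O5 at the transition state of the hydroxy member, -0.58 e, is more positive than that at the transition state of the methyl member, -0.61 e. Where does each step end? At the far end of the path, the reaction energy in electronic energy between the minima at the two ends of the path at ωB97M-V/def2-TZVP//B3LYP-D3(BJ)/def2-SVP in the gas phase for the methyl member, -16.7 kcal/mol, is lower than that for the hydroxy member, -11.0 kcal/mol.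

One reacting atom is left, the nitrogen. Which charge on N8 goes with which barrier in this pair?

In this pair the lower barrier in electronic energy above the complex of the two partners at ωB97M-V/def2-TZVP//B3LYP-D3(BJ)/def2-SVP in the gas phase goes with the more negative charge on N8 at the transition state.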